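`N1(c2cn3c([c:3](c(-c4sc(cn4)Cc4ccc(F)cc4)nc3c(c2)N2C(OCCC2)=O)[O-:7])=O)CCN(CC1)C.[CH3:2][Cl:9]`

The bonds that change are O7-C2 and C2-Cl9, and this is the drawing I read them from: `N1(c2cn3c([c:3](c(-c4sc(cn4)Cc4ccc(F)cc4)nc3c(c2)N2C(OCCC2)=O)[O-:7])=O)CCN(CC1)C.[CH3:2][Cl:9]>>c1cc(Cc2cnc(-c3nc4c(cc(cn4c([c:3]3[O:7][CH3:2])=O)N3CCN(CC3)C)N3CCCOC3=O)s2)ccc1F.[Cl-:9]`. O7-C2 forms. C2-Cl9 breaks. The change drawn is a substitution of halide by an aryloxide.

Now the surroundings of those atoms. C2 is a methyl carbon, with three hydrogens and Cl9 as its partners. O7 bears the formal negative charge and sits on C3. The substrate has two fused six-membered rings that share a nitrogen. C3 stands in one of them. One neighbour of C3 is the ring carbonyl carbon. The other neighbour carries a five-membered ring holding nitrogen and sulfur. In the product, O7 bears C2 and has lost its formal charge, and Cl9 stands alone as chloride.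

That gives me my questions. How long are the two reacting bonds at the transition state? How far has each one changed there? Which partner gives electrons? How large is the barrier?

I take the lengths first. My reference for the bond that breaks is C2-Cl9 measuring 1.81 Å at the reactant end of the path. My reference for the new bond is O7-C2 measuring 1.44 Å at the product end of the path. The optimised saddle point has lengths of 1.87 Å for O7-C2 and 2.38 Å for C2-Cl9 at the saddle.

Now I want bond orders, and I fix the term: bond orders (Wiberg) and charges come from GFN2-xTB. For the two reacting bonds I read an O7-C2 bond order of 0.47 at the saddle and a C2-Cl9 bond order of 0.38. I also check C3-O7, drawn as a single bond on both sides. There I find a C3-O7 bond order of 1.28.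

Next, the electrons. Which way does charge go between the two partners? The substrate has given up charge at the transition state, and the chloromethane has taken up charge at the saddle point.

One question remains, the height. For the energies, the measure is gas-phase electronic energy, from the two partners' complex, unless said otherwise. Both geometries and energies were taken from OrbMol v2, a neural network potential. The calculation finds a barrier of 23.6 kcal/mol. The path was followed from one initial conformer. The potential approximates ωB97M-V in def2-TZVPD.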